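For the reaction `CCC(=O)/[C:3](C)=[S+:6]/[O-:5].CS[CH:8]=[CH2:4]>>CCC(=O)[C@@:3]1(C)[S:6][O:5][C@@H:8](SC)[CH2:4]1`, how high is the barrier, and how far does that number differ from level to level on the same optimised structures?

C3-C4 forms and O5-C8 forms. C3-S6 drops to a single bond, and C4-C8 drops to a single bond. In the drawn sulfine, C3 carries a methyl group and the non-reacting carbonyl group, which ends in an ethyl group; S6 bears the formal positive charge and O5 the formal negative charge. In the partner, C8 carries the methylthio group and C4 is the methylene end. The product is a neutral five-membered ring that runs through C3, S6, O5, C8 and C4.

The step drawn here, read from left to right, is a 1,3-dipolar cycloaddition of a sulfine (a thiocarbonyl oxide) to an alkene. This sulfine has two forms, and this step starts from the one with the larger group on carbon across from the oxygen; its barrier and reaction energy count from that form alone.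

The saddle point is endo, with the carbonyl group on C3 s-trans to the reacting C3-S6 double bond, and there the reacting atoms form a ring of five atoms. It and the minima on both sides were optimised at B3LYP-D3(BJ)/def2-SVP; each other level named below is a single point on those structures. How high is the barrier at the level of the optimisation, and what does each other level give for the same step?

The level is B3LYP-D3(BJ)/def2-SVP in the gas phase, the energies are given in electronic energy and a barrier is counted from the separated molecules, unless something else is named. The optimised structures give a 3.0 kcal/mol barrier in electronic energy above the separated molecules at B3LYP-D3(BJ)/def2-SVP in the gas phase. The reaction energy beside it is a -41.0 kcal/mol reaction energy in electronic energy between the separate, relaxed molecules of the two sides at B3LYP-D3(BJ)/def2-SVP in the gas phase.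

The dispersion term is the first thing to look at. At B3LYP-D3(BJ)/def2-SVP, in electronic energy, the D3(BJ) dispersion term lowers the barrier, counted from the separated molecules, by 11.1 kcal/mol. The level that leaves this term out carries a 14.1 kcal/mol barrier in electronic energy above the separated molecules at B3LYP/def2-SVP//B3LYP-D3(BJ)/def2-SVP in the gas phase. Its reaction energy is a -32.1 kcal/mol reaction energy in electronic energy between the separate, relaxed molecules of the two sides at B3LYP/def2-SVP//B3LYP-D3(BJ)/def2-SVP in the gas phase.

What comes with a different basis set, the term still left out? The same structures carry a 16.4 kcal/mol barrier in electronic energy above the separated molecules at B3LYP/6-31G(d)//B3LYP-D3(BJ)/def2-SVP in the gas phase. In electronic energy in the gas phase, the change from B3LYP-D3(BJ)/def2-SVP to B3LYP/6-31G(d)//B3LYP-D3(BJ)/def2-SVP raises the barrier, counted from the separated molecules, by 13.4 kcal/mol. The reaction energy there is a -31.6 kcal/mol reaction energy in electronic energy between the separate, relaxed molecules of the two sides at B3LYP/6-31G(d)//B3LYP-D3(BJ)/def2-SVP in the gas phase.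

Now the dispersion term returns, on a third basis set. The calculation arrives at a 10.9 kcal/mol barrier in electronic energy above the separated molecules at B3LYP-D3(BJ)/def2-TZVP//B3LYP-D3(BJ)/def2-SVP in the gas phase. In electronic energy in the gas phase, the change from B3LYP-D3(BJ)/def2-SVP to B3LYP-D3(BJ)/def2-TZVP//B3LYP-D3(BJ)/def2-SVP raises the barrier, counted from the separated molecules, by 7.9 kcal/mol. Beside that barrier stands a -24.1 kcal/mol reaction energy in electronic energy between the separate, relaxed molecules of the two sides at B3LYP-D3(BJ)/def2-TZVP//B3LYP-D3(BJ)/def2-SVP in the gas phase.

Two other functionals remain, both on that third basis set. What do they give? The first of them yields a 12.5 kcal/mol barrier in electronic energy above the separated molecules at M06-2X/def2-TZVP//B3LYP-D3(BJ)/def2-SVP in the gas phase. In electronic energy in the gas phase, the change from B3LYP-D3(BJ)/def2-SVP to M06-2X/def2-TZVP//B3LYP-D3(BJ)/def2-SVP raises the barrier, counted from the separated molecules, by 9.5 kcal/mol. Its reaction energy is a -34.6 kcal/mol reaction energy in electronic energy between the separate, relaxed molecules of the two sides at M06-2X/def2-TZVP//B3LYP-D3(BJ)/def2-SVP in the gas phase.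

The second yields a 15.9 kcal/mol barrier in electronic energy above the separated molecules at ωB97X-D/def2-TZVP//B3LYP-D3(BJ)/def2-SVP in the gas phase. In electronic energy in the gas phase, the change from B3LYP-D3(BJ)/def2-SVP to ωB97X-D/def2-TZVP//B3LYP-D3(BJ)/def2-SVP raises the barrier, counted from the separated molecules, by 12.9 kcal/mol. The step closes there with a -30.4 kcal/mol reaction energy in electronic energy between the separate, relaxed molecules of the two sides at ωB97X-D/def2-TZVP//B3LYP-D3(BJ)/def2-SVP in the gas phase.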